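In `Fc1ccc([C:9]2=[CH:5][CH:2]=[CH:3][C@H:8]2[SiH3:4])cc1>>Fc1ccc([C:9]2=[CH:8][C@H:3]([SiH3:4])[CH:2]=[CH:5]2)cc1`, Si4-C3 forms. In the same step, Si4-C8 breaks. As drawn, from left to right, this step is a [1,5]-sigmatropic shift of a silyl group around a cyclopentadiene ring. In the reactant, C9, C5, C2, C3 and C8 make up a five-membered carbon ring. This ring holds two double bonds, C5-C9 and C3-C2, and the single bond C2-C5 joins them. C8 is the one saturated ring carbon and a stereocentre as drawn: it bears a hydrogen and the silyl group, and its ring neighbours are C3 and C9. The silicon atom Si4 carries three hydrogens, and these stay on it through the step. C9 bears the para-fluorophenyl group and no hydrogen, and that aryl group stays on C9. C5, C2 and C3 each bear one hydrogen. C3 and C8 are directly bonded on both sides of the arrow, so the silyl group ends up on the ring neighbour of the carbon that held it. The ring keeps its five carbons, and every ring hydrogen stays on its carbon. Beside the two silicon bonds, four ring bonds change. C8-C9 rises to a double bond, and C2-C5 rises to a double bond. C3-C2 drops to a single bond, and C5-C9 drops to a single bond. In the product, C3 is the saturated ring carbon and the stereocentre, bearing its hydrogen and the silyl group, while C8 bears a hydrogen alone. Electronic energies in the gas phase, barriers from the reactant at its lowest located minimum; both levels on geometries from B3LYP-D3(BJ)/def2-SVP. 14.3 kcal/mol at B3LYP/def2-SVP, 14.7 kcal/mol at B3LYP-D3(BJ)/def2-SVP: this step's barrier moves by +0.4 kcal/mol between the two. In its class, 212 steps computed alike, the same change comes to -0.4 kcal/mol in the median and to between -1.1 kcal/mol and +0.4 kcal/mol in eight of ten: this step lies at the upper edge of that span. Between B3LYP/def2-SVP and B3LYP-D3(BJ)/def2-SVP the class's median move is small, -0.4 kcal/mol: on a next step of this class computed alike it is the allowance that counts: 0.8 kcal/mol around the barrier at B3LYP/def2-SVP with the median added, as in eight of ten or more of these steps. Tried on this step: 13.9 kcal/mol expected, 14.7 kcal/mol found at B3LYP-D3(BJ)/def2-SVP: off by 0.8 kcal/mol, inside the allowance.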